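A: The forecaster had the two drawn structures, the list of bonds that change, the level and the medium. It had no number from any calculation. The reactant is `C=[C:2]=[C:8](C)[C:5](C)(N)[C:7](C)=O`, the product `C=[C:2]([C:7](C)=O)/[C:8](C)=[C:5](/C)N`.

B: What can be read off the drawings alone?

A: In the reactant the acetyl carbon C7 sits on C5, which also carries a methyl group and the amino group. C5 is bonded to C8, and C8 is one end of an allene whose middle carbon is C2. C7-C5 breaks and C7-C2 forms. C2-C8 drops to a single bond, and C8-C5 rises to a double bond. The four reacting atoms form a ring of four at the transition state.

B: And how did the forecaster argue from that?

A: The forecaster pictured the acetyl group bridging the two ends of a three-carbon unit. It reasoned that both bonds to C7 would be stretched and partial at once. The forecaster thought the amino group would take up positive character on that unit as the acetyl group leaves. It expected this to bring the barrier down.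

B: What about the position of the transition state?

A: The forecaster reasoned that the product should lie below the reactant, since an allene is traded for a conjugated system. It expected a balanced transition state from that. It also expected the breaking bond to be the shorter of the two partial bonds.

B: Now the geometry at the saddle point.

A: The calculation gives 2.12 Å for C7-C5 and 2.08 Å for C7-C2 at the transition state.

B: Distances are one measure. Which scale is used for bond orders?

A: A note on terms: by bond order is meant the Wiberg bond order in the IAO basis, by charge the IAO charge, at B3LYP-D3(BJ)/def2-SVP on the data set's geometries. At the saddle point the calculation gives C7-C5 with a bond order of 0.33 at the transition state and C7-C2 with a bond order of 0.36. The two bonds of the carbon backbone show up as C2-C8 with a bond order of 1.25 and C8-C5 with a bond order of 1.19.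

B: How far has each bond to C7 changed there?

A: On the share of each: C7-C5 has made 64% of its change in bond order, and C7-C2 has made 37% of its change in bond order. On the average: the two forming and breaking bonds have made 51% of their change in bond order on average.

B: The argument leaned on charge. What do the charges at the saddle point say?

A: The calculation finds C7 with a charge of 0.35 e, C2 with a charge of -0.10 e and C5 with a charge of 0.07 e.

B: Then the energies. Under which convention?

A: One convention covers them: unless something else is named, an energy here is an electronic energy at B3LYP-D3/TZVP in the gas phase, and a barrier is counted from the reactant as the data set optimised it on its own. The energies are the RGD1 data set's own, at B3LYP-D3/TZVP; the set assigned the saddle point to this reaction with a trained classifier and reports no path followed from it at a DFT level; bond orders and charges are ours, at B3LYP-D3(BJ)/def2-SVP on the data set's geometries. The data set lists this step in the opposite direction: the side told here as the reactant is the one that it lists as the product, and the barrier told here is counted from the data set's own energies of the saddle point and of that side.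

B: How high is the climb?

A: The calculation gives a barrier of 55.9 kcal/mol in electronic energy at B3LYP-D3/TZVP in the gas phase (above the reactant as the data set optimised it on its own).

B: And the balance between the two sides?

A: The calculation gives a reaction energy in electronic energy at B3LYP-D3/TZVP in the gas phase (between the molecules of the two sides, each as the data set optimised it on its own) that comes to -16.6 kcal/mol. For the way back it gives a reverse barrier of 72.5 kcal/mol in electronic energy at B3LYP-D3/TZVP in the gas phase (above the product as the data set optimised it on its own).

B: Take the verdicts one at a time. The barrier?

A: On the barrier: the blind forecast of 31.0 kcal/mol for the barrier in electronic energy at B3LYP-D3/TZVP in the gas phase (above the reactant as the data set optimised it on its own) lies 24.9 kcal/mol under the calculated value.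

B: The position of the transition state?

A: On the position: the blind forecast that the transition state would be central holds: this is a central transition state.

B: And the two distances?

A: On the breaking bond: the blind forecast of 2.05 Å for C7-C5 at the transition state is 0.07 Å shorter than the calculated value and counts as a hit. On the forming bond: the forecast of 2.25 Å for C7-C2 is 0.17 Å longer than the calculated value.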